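In `c1ccc([N+:1](=[CH2:2])[O-:9])cc1.CC(=O)O[CH:5]=[CH2:8]>>CC(=O)O[C@H:5]1[O:9][N:1](c2ccccc2)[CH2:2][CH2:8]1`, two bonds have to be made: C2-C8 and O9-C5. Nothing is drawn as broken outright, but two double bonds are spent on the way. C2-N1 drops to a single bond, and C8-C5 drops to a single bond. On the left stand two small molecules. One carries a phenyl group on N1, with O9 also on N1 and C2 as its methylene end. The other is an alkene with an acetoxy group on C5 and C8 as its methylene end. So C2 joins the unsubstituted end of the alkene, and O9 joins the carbon with the acetoxy group. That puts two oxygens on C5 in the product. Walking round the product ring gives O9, N1, C2, C8, C5 and back to O9: five atoms, with the phenyl group on N1 and the acetoxy group on C5. The step drawn here, read from left to right, is a 1,3-dipolar cycloaddition of a nitrone to an alkene.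

The saddle point and the minima on both sides were optimised at B3LYP-D3(BJ)/def2-SVP in the gas phase. At the saddle point the reacting atoms form a ring of five atoms, and its shape is endo, with the acetoxy group as reference. Every other level here is a single point on those structures. Anyone who has to quote a number for this step has three questions. How high is the barrier? How much energy does the step release? How far apart do those numbers lie from one level to the next?

Unless something else is named, an energy here is an electronic energy at B3LYP-D3(BJ)/def2-SVP in the gas phase and a barrier is counted from the separated molecules. The calculation gives a barrier of 4.3 kcal/mol at B3LYP-D3(BJ)/def2-SVP in the gas phase, in electronic energy, above the separated molecules. Across the whole step there is a reaction energy of -43.4 kcal/mol at B3LYP-D3(BJ)/def2-SVP in the gas phase, in electronic energy, between the separate, relaxed molecules of the two sides.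

Start with B3LYP/def2-SVP, the level that carries no dispersion term. Here the saddle point sits at a barrier of 15.2 kcal/mol at B3LYP/def2-SVP//B3LYP-D3(BJ)/def2-SVP in the gas phase, in electronic energy, above the separated molecules. The two ends of the step stand at a reaction energy of -35.2 kcal/mol at B3LYP/def2-SVP//B3LYP-D3(BJ)/def2-SVP in the gas phase, in electronic energy, between the separate, relaxed molecules of the two sides. At B3LYP-D3(BJ)/def2-SVP, in electronic energy, the D3(BJ) dispersion term lowers the barrier, counted from the separated molecules, by 10.9 kcal/mol.

Next the basis set changes, and the level is B3LYP-D3(BJ)/def2-TZVP. This single point returns a barrier of 10.8 kcal/mol at B3LYP-D3(BJ)/def2-TZVP//B3LYP-D3(BJ)/def2-SVP in the gas phase, in electronic energy, above the separated molecules. Beside it stands a reaction energy of -35.3 kcal/mol at B3LYP-D3(BJ)/def2-TZVP//B3LYP-D3(BJ)/def2-SVP in the gas phase, in electronic energy, between the separate, relaxed molecules of the two sides. Set against B3LYP-D3(BJ)/def2-SVP, B3LYP-D3(BJ)/def2-TZVP//B3LYP-D3(BJ)/def2-SVP raises the barrier, counted from the separated molecules, by 6.5 kcal/mol; both barriers are in electronic energy in the gas phase.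

Two remaining levels keep that basis set and swap the functional, PBE0-D3(BJ)/def2-TZVP and then ωB97X-D/def2-TZVP. The first of them has a barrier of 9.3 kcal/mol at PBE0-D3(BJ)/def2-TZVP//B3LYP-D3(BJ)/def2-SVP in the gas phase, in electronic energy, above the separated molecules. With it comes a reaction energy of -44.9 kcal/mol at PBE0-D3(BJ)/def2-TZVP//B3LYP-D3(BJ)/def2-SVP in the gas phase, in electronic energy, between the separate, relaxed molecules of the two sides. Set against B3LYP-D3(BJ)/def2-SVP, PBE0-D3(BJ)/def2-TZVP//B3LYP-D3(BJ)/def2-SVP raises the barrier, counted from the separated molecules, by 5.0 kcal/mol; both barriers are in electronic energy in the gas phase. The last level has a barrier of 13.9 kcal/mol at ωB97X-D/def2-TZVP//B3LYP-D3(BJ)/def2-SVP in the gas phase, in electronic energy, above the separated molecules. With it comes a reaction energy of -42.9 kcal/mol at ωB97X-D/def2-TZVP//B3LYP-D3(BJ)/def2-SVP in the gas phase, in electronic energy, between the separate, relaxed molecules of the two sides. Set against B3LYP-D3(BJ)/def2-SVP, ωB97X-D/def2-TZVP//B3LYP-D3(BJ)/def2-SVP raises the barrier, counted from the separated molecules, by 9.6 kcal/mol; both barriers are in electronic energy in the gas phase.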